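In `C[c:10]1[n:4][n:1][cH:3][n:9][n:7]1` a six-membered ring holds four nitrogens and two carbons in the order C10, N4, N1, C3, N9, N7, which places the two carbons opposite each other. C10 bears a methyl group and C3 a hydrogen, and each has two nitrogen neighbours in the ring: N4 and N7 at C10, N1 and N9 at C3. The other partner, `CC/[CH:6]=[CH:5]/[N+](=O)[O-]`, has a carbon-carbon double bond, C6-C5, drawn with its two substituents trans. C5 bears the nitro group, with a formal positive charge on its nitrogen and a formal negative charge on one oxygen, and C6 bears an ethyl group; each of the two carbons also bears one hydrogen. The two ends of that double bond differ, and so do the two ring carbons, so the drawing has to say which end goes where. The product, `CC[C@H:6]1[C@@:10]2(C)[N:4]=[N:1][C@H:3]([N:9]=[N:7]2)[C@@H:5]1[N+](=O)[O-]`, settles it: C6 is bonded to C10, and C5 is bonded to C3. The methyl-bearing carbon thus stands next to the ethyl-bearing carbon, and the nitro-bearing carbon stands next to the ring carbon with the hydrogen. C10 and C3 become bridgeheads, joined by three bridges of two atoms each: C6-C5, N4-N1 and N7-N9. Nothing leaves the molecule in this step, and all four nitrogens remain in the drawn product, paired in two nitrogen-nitrogen double bonds. C10, C3, C5 and C6 each end up with four single bonds.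

Each number in a solvent rests on single points at the gas-phase geometries, in electronic energy at B3LYP-D3(BJ)/def2-SVP, and is set against the gas phase; the barrier is counted from the complex of the two partners; up to 0.5 kcal/mol counts as about the same. The saddle point at issue is the one that joins C10 to C6 and C3 to C5. The calculation finds a barrier of 20.2 kcal/mol in the gas phase. In the conductor-like model acetonitrile lowers the barrier by 0.5 kcal/mol and toluene lowers it by 0.2 kcal/mol: both count as about the same as in the gas phase. In SMD acetonitrile raises the barrier by 0.5 kcal/mol and toluene raises it by 1.5 kcal/mol: the first counts as about the same as in the gas phase. For toluene SMD leaves the barrier 1.7 kcal/mol above the conductor-like model's, the larger of the two gaps between the models. The charges are IAO charges. The labelled atoms are the ring atoms C10, N4, N1, C3, N9 and N7 and the alkene carbons C5 and C6, and at them C10-C6 and C3-C5 form, C6-C5, C10-N4, C10-N7, N1-C3 and N9-C3 drop to single bonds, and N4-N1 and N7-N9 rise to double bonds. The labelled atoms bear about as much charge, whatever its sign, at the transition state as at the reactant end of the path. Of every 100 steps computed alike whose labelled atoms bear about as much charge, signs aside, at the transition state, acetonitrile in the conductor-like model lowers the barrier in 51, leaves it about the same in 33 and raises it in 16: this step is one of the 33 with about the same barrier; in SMD acetonitrile leaves this step's barrier about the same.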